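At the reactant end two molecules lie side by side in a complex: `FC(F)(F)[C:3]#[N+:8][O-:2]` and `CC[C:4]#[C:5]C(=O)OC`. In one of them, C3 carries the trifluoromethyl group and is triply bonded to N8, which bears a formal positive charge and holds O2 with its formal negative charge. In the other, C4 and C5 are the two carbons of a triple bond; C4 carries the ethyl group and C5 the methyl ester group.

What has to happen to reach `CC[c:4]1[o:2][n:8][c:3](C(F)(F)F)[c:5]1C(=O)OC`? C3-C5 forms and O2-C4 forms. The product thus holds a ring of five atoms, made of O2, N8, C3, C5 and C4, with the trifluoromethyl group, the ester group and the ethyl group on three neighbouring ring carbons.

Three questions are open. Where do the atoms stand, and what has been paid in energy, at the start of the stretch in which the bonds change? Where on that stretch does the transition state lie, and how high is it? And do the bonds change in one go or in separate stages?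

Two conventions are needed for what comes next. Throughout, energies are given in electronic energy at B3LYP-D3(BJ)/def2-SVP in the gas phase, unless something else is named, and a barrier is counted from the complex of the two partners. As a gauge of bonding, the bond orders are of Wiberg's kind, in the IAO basis.

Now the two gaps that must close, from C3 across to C5 and from O2 across to C4, at the start of the stretch. In the calculation, 1% into the stretch of the path in which the bonds change, the electronic energy at B3LYP-D3(BJ)/def2-SVP in the gas phase stands at 11.1 kcal/mol above the complex of the two partners; C3-C5 is 2.52 Å long (bond order 0.07), O2-C4 is 2.58 Å long (0.06).

Where is the top of the climb? The reacting atoms form a ring of five atoms there, and the transition state comes at 22% of the stretch of the path in which the bonds change. On the question of its character, judged by how far the bond changes have come, the transition state is early.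

How high is that top? The path's own level gives a barrier in electronic energy above the complex of the two partners at B3LYP-D3(BJ)/def2-SVP in the gas phase that comes to 14.8 kcal/mol. A single-point energy on the same geometries yields a barrier in electronic energy above the complex of the two partners at ωB97M-V/def2-TZVP//B3LYP-D3(BJ)/def2-SVP in the gas phase that comes to 16.7 kcal/mol.

How does each of the two new bonds progress beyond the top? For the carbon-carbon contact, C3-C5 reaches half of its change at 44% of the stretch of the path in which the bonds change. For the oxygen-carbon contact, O2-C4 reaches half of its change at 58% of that stretch.

Is there any pause on the way, a point where one part of the change is over and another still waits? According to the computed profile, along the path the bonds change in one stage.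

What remains is to look at the ring on the product side of the path, again at the two closing contacts and at the energy relative to the complex. There, 75% into the stretch of the path in which the bonds change, the electronic energy at B3LYP-D3(BJ)/def2-SVP in the gas phase stands at 29.7 kcal/mol below the complex of the two partners; C3-C5 is 1.59 Å long (bond order 1.01), O2-C4 is 1.79 Å long (0.79).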